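`C[B:9](C)[C@H:4]1[CH:2]=[CH:8][CH:6]=[C:5]1C1CC1>>C[B:9](C)[C@@H:2]1[CH:4]=[C:5](C2CC2)[CH:6]=[CH:8]1`

`C[B:9](C)[C@H:4]1[CH:2]=[CH:8][CH:6]=[C:5]1c1ccc(F)cc1>>C[B:9](C)[C@@H:2]1[CH:4]=[C:5](c2ccc(F)cc2)[CH:6]=[CH:8]1`

As drawn, from left to right, either reaction is a [1,5]-sigmatropic shift of a boryl group around a cyclopentadiene ring.

The single change between the two structures: the group on C5 is a cyclopropyl ring in the cyclopropyl member and a 4-fluorophenyl ring in the 4-fluorophenyl member. Everything else is drawn alike. Each reactant is a cyclopentadiene, a five-membered carbon ring with two ring double bonds and one saturated ring carbon. That saturated carbon is C4. It carries one hydrogen and the boron atom B9, and B9 carries two methyl groups. Going round the ring from C4, the atoms are C2, C8, C6 and C5. The ring double bonds are C2-C8 and C6-C5.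

Both members make the same bond changes. B9-C2 forms and B9-C4 breaks, so boron passes from C4 to its ring neighbour C2, and C2 becomes the saturated carbon. In the ring, C2-C8 drops to a single bond, C6-C5 drops to a single bond, C4-C5 rises to a double bond and C8-C6 rises to a double bond.

The varied group sits next to a reacting atom: C5 is bonded to C4, the carbon whose bond to B9 breaks. C5 itself never bonds to boron. In the 4-fluorophenyl group, fluorine stands para to the attachment point.

Each product is again a cyclopentadiene, now with boron on C2 and with C4 as the ring atom between C2 and the group-bearing C5.

The numbers compared are barriers at B3LYP-D3(BJ)/def2-SVP in the gas phase; a barrier means, for both members, the height above the reactant at its lowest located minimum; both kinds of energy rest on the geometries computed at B3LYP-D3(BJ)/def2-SVP, and the harmonic frequencies are computed there too; no lower barrier is named where the two lie within 1.0 kcal/mol; the free energies are for 298.15 K, each molecule taken as an ideal gas at 1 atm.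

The cyclopropyl member's barrier stands at 3.6 kcal/mol and the 4-fluorophenyl member's at 4.6 kcal/mol in electronic energy: 1.0 kcal/mol apart, and so too close to call.

For the cyclopropyl member the barrier in free energy is 4.2 kcal/mol, for the 4-fluorophenyl member it is 5.3 kcal/mol; between the two lies a gap of 1.1 kcal/mol, the cyclopropyl member being the lower.

The change from electronic energy to free energy moves the cyclopropyl member's barrier by +0.6 kcal/mol and the 4-fluorophenyl member's by +0.7 kcal/mol: the gap (the 4-fluorophenyl member's barrier less the cyclopropyl member's) goes from +1.0 kcal/mol to +1.1 kcal/mol and so moves by 0.1 kcal/mol.

Taking the counted pairs of the class together, 71 pairs of 53 reactions, barriers move by 0.6 kcal/mol in the median, gaps by 0.3 kcal/mol, each taken without its sign; in eight of ten pairs the gap moves by 0.7 kcal/mol at most; the order that is called in electronic energy, in 45 pairs, stands in free energy in 36, is turned round in none and is too close to call in 9; the count holds this pair too.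

Turning to a further pair of the class, the estimate of the gap in free energy is the gap in electronic energy, to within 0.7 kcal/mol in eight cases of ten; a single barrier is another matter: its median move, 0.6 kcal/mol, is at least twice the gap's, 0.3 kcal/mol; these numbers leave aside how near the harmonic treatment comes to the truth.

Here the gap moves by 0.1 kcal/mol and so lies within the 0.7 kcal/mol that eight of ten keep; and an order that cannot be called in electronic energy is called in free energy: the lower barrier is the cyclopropyl member's.

How often such an estimate holds was counted on some computed cases of the class; for further cases it may hold less often.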